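What happens to the barrier of this cycloaddition when the group on the aldehyde carbon is changed from (trimethylsilyl)methyl to difluoromethyl?

Start with the drawing, and take the (trimethylsilyl)methyl member: `Cl[C:7]1=[CH:4]C[CH:8]=[CH:5]1.C[Si](C)(C)C[CH:9]=[O:3]>>C[Si](C)(C)C[C@@H:9]1[C@@H:4]2C[C@@H:8]([CH:5]=[C:7]2Cl)[O:3]1`. The diene is `Cl[C:7]1=[CH:4]C[CH:8]=[CH:5]1`, with its chlorine on C7, and the aldehyde is `C[Si](C)(C)C[CH:9]=[O:3]`. The (trimethylsilyl)methyl group sits on C9, the carbonyl carbon, an atom that gains a bond. The other member has the aldehyde `[O:3]=[CH:9]C(F)F`, with a difluoromethyl group on that same C9, and the diene stays as drawn.

Reading across the arrow, two bonds form, C4-C9 and C8-O3. C9-O3 drops to a single bond, C4-C7 drops to a single bond, C5-C8 drops to a single bond, and C7-C5 rises to a double bond. The reacting atoms form a ring of six atoms at the transition state, and each member runs on its exo path.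

What would one expect from these structures alone? The forecaster reasoned that a carbonyl should be a weak partner unless it is made electron-poor. The forecaster argued that the two fluorines should pull density away from C9 and lower the empty orbital of the carbonyl. The forecaster thought that the (trimethylsilyl)methyl group would do the opposite and leave C9 less electrophilic. The forecaster concluded that the difluoromethyl member would have the lower barrier, and it guessed a size for the gap too.

Unless something else is named, an energy here is an electronic energy at ωB97M-V/def2-TZVP on geometries from B3LYP-D3(BJ)/def2-SVP in the gas phase and a barrier is counted from the separated molecules. The blind forecast that the difluoromethyl member would have the lower barrier holds: the barrier in electronic energy above the separated molecules at ωB97M-V/def2-TZVP//B3LYP-D3(BJ)/def2-SVP in the gas phase for the (trimethylsilyl)methyl member, 22.6 kcal/mol, is higher than that for the difluoromethyl member, 13.4 kcal/mol. On the size of the gap, the blind forecast of 4.0 kcal/mol for the gap by which the difluoromethyl member would lie below the other, both barriers taken in electronic energy above the separated molecules at ωB97M-V/def2-TZVP//B3LYP-D3(BJ)/def2-SVP in the gas phase, came out 5.2 kcal/mol too small. For the exchange of the group on C9, the barrier in electronic energy above the separated molecules at ωB97M-V/def2-TZVP//B3LYP-D3(BJ)/def2-SVP in the gas phase of the (trimethylsilyl)methyl member lies 9.2 kcal/mol above that of the difluoromethyl member.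

Now look at each transition state in turn. By bond order is meant the Wiberg bond order in the IAO basis, by charge the IAO charge, at B3LYP-D3(BJ)/def2-SVP. The next bond to ask about is C4-C9, the one that C9 gains. The two members are about the same in the share of its change in bond order that C4-C9 has made, the charge on C4, the charge on C8 and the charge on O3, all at the transition state. The other forming bond is C8-O3. The share of its change in bond order that C8-O3 has made at the transition state of the (trimethylsilyl)methyl member, 34%, is larger than that at the transition state of the difluoromethyl member, 28%. Within each member, at the transition state of the difluoromethyl member, C8-O3 is less advanced than C4-C9, and C4-C9 is further along than C8-O3 at the transition state of the (trimethylsilyl)methyl member. As for the place of the saddle point along the path, the transition state is central in both members.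

Now C9, the atom that carries the group. The charge on C9 at the transition state of the difluoromethyl member, 0.12 e, is more negative than that at the transition state of the (trimethylsilyl)methyl member, 0.16 e.

At the product end of the path, the reaction energy in electronic energy between the separate, relaxed molecules of the two sides at ωB97M-V/def2-TZVP//B3LYP-D3(BJ)/def2-SVP in the gas phase for the (trimethylsilyl)methyl member, -9.8 kcal/mol, is higher than that for the difluoromethyl member, -18.7 kcal/mol. A second pair of barriers closes the comparison, where the barrier in electronic energy above the separated molecules at B3LYP-D3(BJ)/def2-SVP in the gas phase for the (trimethylsilyl)methyl member, 18.3 kcal/mol, is higher than that for the difluoromethyl member, 7.7 kcal/mol.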